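The forecaster was given the structures of the two reactants and the bonds that change; it was given no energy and no length. A chemist reading the same drawing starts with this step:

`Cc1nc(Nc2c[n:7]cc3ccccc23)c(C)c(C)c1O.Fc1ccc([CH2:1][Br:5])cc1>>Cc1nc(Nc2c[n+:7]([CH2:1]c3ccc(F)cc3)cc3ccccc23)c(C)c(C)c1O.[Br-:5]`

The step is a displacement of halide from an alkyl halide by the ring nitrogen of a pyridine-type ring.

The substrate has a pyridine ring with three methyl groups and a hydroxyl group, and an amine linker joins that ring to a fused two-ring part. N7 is the ring nitrogen of that fused part. C1 is the methylene carbon of the fluorobenzyl bromide and carries Br5, and a fluorine sits para to that carbon on the benzene ring. Between the two sides, N7-C1 forms and C1-Br5 breaks. On the left both molecules are neutral. On the right N7 bears the fluorobenzyl group and a formal positive charge, beside a bromide anion.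

The forecaster reasoned that N7 would attack C1 from the back. It expected two neutral partners becoming a cation and an anion to push the barrier up. The ring next to C1 should help by conjugating with that carbon, and this should bring the barrier down. The para fluorine should have little net effect. The forecaster judged N7 a reasonably good nucleophile. The amino substituent should add some electron density, though its position should limit that gift. The forecaster pictured a transition state with C1-Br5 stretched beyond its reactant length and N7-C1 longer than its product length. It guessed one figure for the barrier and one for each of these two distances.

The source of both geometries and energies is a neural network potential named OrbMol v2.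

Counting starts at the two partners' complex, with gas-phase electronic energy, unless noted.

How high does the barrier lie? The calculation yields a barrier of 29.1 kcal/mol. The blind guess of 20.0 kcal/mol for the barrier turned out 9.1 kcal/mol too low. The path started from one starting conformer.

Next comes the geometry around the carbon under attack. GFN2-xTB gave both the charges and the Wiberg bond orders. The two changing bonds show an N7-C1 bond order of 0.37 at the transition state and a C1-Br5 bond order of 0.44. The three reacting atoms stand with N7-C1-Br5 at 166° at the saddle.

For the new bond, the optimised structures have N7-C1 measuring 1.50 Å at the product end and an N7-C1 distance of 1.95 Å at the saddle point. The guess of 2.07 Å for N7-C1 ended up 0.12 Å too long.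

The bond to bromine shows C1-Br5 at 1.96 Å at the path's reactant end and a C1-Br5 distance of 2.57 Å at the saddle. The forecast of 2.45 Å for C1-Br5 ended up 0.12 Å too short. The potential approximates ωB97M-V in def2-TZVPD.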